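To make and break in `C[CH2:8][C:9](=O)[CH:4]=[N+:3]=[N-:6]>>C[CH2:8][CH:4]=[C:9]=O.[N:3]#[N:6]`: C8-C4 is made, while C8-C9 and C4-N3 are broken. The step drawn here, read from left to right, is a Wolff rearrangement.

The reactant is an open-chain diazoketone. C9 is the carbonyl carbon: it carries a doubly bonded oxygen and has two carbon neighbours, C8 and C4. C8 is the methylene carbon of an ethyl group, and it bears two hydrogens and the methyl group of that ethyl. C4 is the diazo carbon: it bears one hydrogen, is singly bonded to C9 and doubly bonded to N3. N3 is the central nitrogen of the diazo group and carries the formal plus charge. N6 is the terminal nitrogen and carries the formal minus charge. N3-N6 is drawn as a double bond in the reactant.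

Now the changes. The ethyl group is detached from C9 as C8-C9 breaks, and it is attached to C4 through the new bond C8-C4, with its methyl group still on C8. C4-N3 breaks, and C4 keeps its hydrogen. C9 keeps its oxygen, and C9-C4 rises to a double bond. That makes the organic product `C[CH2:8][CH:4]=[C:9]=O`, ethylketene, with C9 doubly bonded to both C4 and the oxygen. N3-N6 is drawn as a triple bond on the product side, and the two nitrogens depart as neutral `[N:3]#[N:6]`, with no formal charge on N3 or N6. None of the three species contains a ring.

Both barriers are electronic energies in the gas phase, counted from the reactant at its lowest located minimum, on geometries from B3LYP-D3(BJ)/def2-SVP. This step's barrier is 38.2 kcal/mol at M06-2X/def2-TZVP and 34.1 kcal/mol at ωB97M-V/def2-TZVP: it moves by -4.1 kcal/mol. Its class, 97 steps computed alike, has a median of -4.0 kcal/mol for that change, with eight of ten from -4.3 kcal/mol to -3.7 kcal/mol: this step lies inside that span. Add the class's median to a barrier at M06-2X/def2-TZVP: in eight of ten or more of these steps the sum lay within 0.3 kcal/mol of the barrier at ωB97M-V/def2-TZVP; on a next step of the class allow for as much. Tried on this step: 34.2 kcal/mol expected, 34.1 kcal/mol found at ωB97M-V/def2-TZVP: off by 0.1 kcal/mol, inside the allowance.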